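`[H]/N=[CH:5]/[NH:9]N`

H9-H5 has to be made, C5-H5 and N9-H9 have to be broken, and the reaction as drawn is `[H]/N=[CH:5]/[NH:9]N>>[H][H].N=[C:5]=[N:9]N`. Steps of two public data sets, computed anew, with the same pattern of forming, breaking and order-changing bonds between the same elements make up its class. The starting material is a small open chain of four heavy atoms, one carbon and three nitrogens, and every species in the reaction is neutral as drawn. C5 is the carbon of the chain. A double bond ties it to an end nitrogen that carries one hydrogen, a single bond ties it to N9, and H5 is the one hydrogen on C5. N9 carries H9 as its one hydrogen and has a single bond to the other end of the chain, an amino nitrogen with two hydrogens. C5 and N9 are directly bonded, and that puts H5 and H9 on neighbouring atoms. Both of these hydrogens leave the chain in this one step and end up bonded to each other, and no second reactant takes part: one molecule gives two. The three remaining hydrogens, on the two end nitrogens, stay where they are drawn. At the saddle point, C5, N9, H5 and H9 form a ring of four atoms. N9-C5 rises to a double bond. What is new in the products is a hydrogen molecule built from H5 and H9, and a carbodiimide in which C5 stands between two double bonds and N9 carries the amino nitrogen as its one substituent beside C5. Barriers from the minimum at the reactant end of the path, in electronic energy, in the gas phase, on geometries optimised at B3LYP-D3(BJ)/def2-SVP. This step's barrier is 87.5 kcal/mol at M06-2X/def2-TZVP and 86.3 kcal/mol at ωB97M-V/def2-TZVP: it moves by -1.2 kcal/mol. For that change the class's median is -1.1 kcal/mol over 52 steps computed alike; eight of ten lie between -1.6 kcal/mol and -0.6 kcal/mol; this step lies inside that span. A next step of this class computed alike: its barrier at M06-2X/def2-TZVP plus the class's median, give or take 0.5 kcal/mol, is what to expect at ωB97M-V/def2-TZVP: it held in eight of ten or more of these steps. This step's own sum, 86.4 kcal/mol, misses its barrier at ωB97M-V/def2-TZVP by 0.1 kcal/mol: within the allowance; without the median added the miss is 1.2 kcal/mol; this step is itself among the 52 steps counted.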